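In `C[Si:1](C)(C)[N:4]1CC[C@@H](C(F)F)[C:7]1=[O:2]>>C[Si:1](C)(C)[O:2][C:7]1=[N:4]CC[C@H]1C(F)F`, Si1-O2 forms and Si1-N4 breaks: the silicon atom moves from the ring nitrogen N4 to the carbonyl oxygen O2 of the same molecule, and no second molecule takes part. The starting material is a cyclic amide with a five-membered ring made of one nitrogen and four carbons. Its ring nitrogen carries a trimethylsilyl group, a silicon atom with three methyl groups on it. N4 and O2 are both joined to the carbonyl carbon C7, and the silicon travels between these two neighbours of C7. The ring carbon next to C7 carries a difluoromethyl group and one hydrogen, and it is a stereocentre. Two methylene groups link that carbon back to N4. In the product, N4-C7 rises to a double bond and C7-O2 drops to a single bond. N4 now carries no silicon, and O2 now carries the trimethylsilyl group, a new silicon-oxygen link on C7. The numbers of 31 reactions of our own computing, each, as drawn, a 1,3-shift of a silyl group from nitrogen to oxygen, stand together on a card (a summary in numbers, counted over reactions of one class) of this reaction's class; all of them start from a carboxamide with a silyl group on nitrogen; in all they have 12 to 18 non-hydrogen atoms. The level is ωB97M-V/def2-TZVP//B3LYP-D3(BJ)/def2-SVP in the gas phase, the energies are electronic, and a barrier counts from the minimum at the reactant end of the path. Eight of ten barriers of the card lie between 12.9 kcal/mol and 20.1 kcal/mol; the median is 18.5 kcal/mol. The card checks itself: one member is left out and estimated by the median of the rest, and so each in turn; the mean miss is 2.6 kcal/mol, and for 55% of the members the estimate comes within two kcal/mol. This reaction's own estimate, made without it, is 18.3 kcal/mol. The calculation on this reaction itself puts the barrier at 25.6 kcal/mol. Of the card's barriers eight in ten fill a range, and this one lies over its upper end. By 7.3 kcal/mol the estimate is too low: a miss larger than the card's mean error, 2.6 kcal/mol. At the saddle point, eight of ten of the card's reactions show Si1-O2 at 1.99 Å to 2.06 Å; estimate 2.04 Å, calculation 2.04 Å; eight of ten of the card's reactions show Si1-N4 at 2.02 Å to 2.11 Å; estimate 2.08 Å, calculation 2.11 Å.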